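`C[C:1](=O)[O:7]N[C:8](N)=[O:5]`

Read the drawing from the reacting atoms outward: C1 is the carbonyl carbon of an acetyl group, with its methyl group and its doubly bonded oxygen, and O7 links it to a nitrogen that bears one hydrogen; that nitrogen sits on C8, which also carries an amino group and the double bond to O5: `C[C:1](=O)[O:7]N[C:8](N)=[O:5]>>C[C:1](=O)[O:5][C:8]1(N)N[O:7]1`. The bonds that change in this step: two carbon-oxygen bonds form, a carbon-oxygen bond breaks and a carbon-oxygen double bond becomes a single bond; the members of its class, steps that start from one molecule, drawn from two public data sets and recomputed here, share this pattern. In the steps of one class the same bonds change and the same ones share an atom; the members have at most 10 non-hydrogen atoms.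

The reactant is a urea with an acetyloxy group on one of its nitrogens. C1, O7, C8 and O5 lie along one open chain, with that nitrogen between O7 and C8. C1-O7 breaks and C1-O5 forms, which moves the acetyl group from O7 to O5. C8-O5 drops to a single bond, and C8-O7 forms. The product is new in two places: a three-membered ring of C8, O7 and the nitrogen, and an acetyl group on O5. C8 now bears O5, O7, the ring nitrogen and the amino group, each by a single bond.

Geometries from B3LYP-D3(BJ)/def2-SVP; on them electronic energies in the gas phase, barriers from the minimum at the reactant end of the path. 63.3 kcal/mol at M06-2X/def2-TZVP, 60.8 kcal/mol at ωB97M-V/def2-TZVP: this step's barrier moves by -2.5 kcal/mol between the two. Its class, 72 steps computed alike, has a median of -3.0 kcal/mol for that change, with eight of ten from -3.9 kcal/mol to -2.4 kcal/mol: this step lies inside that span. An estimate for a next step of the class computed alike: its barrier at M06-2X/def2-TZVP and the class's median on top, 0.9 kcal/mol either way, for the barrier at ωB97M-V/def2-TZVP; eight of ten or more of the counted steps bear that out. On this step itself the barrier at M06-2X/def2-TZVP lies 2.5 kcal/mol from the one at ωB97M-V/def2-TZVP; the median added brings it to 60.3 kcal/mol, 0.5 kcal/mol away: within the allowance. This step belongs to the 72 steps counted.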